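I start with the reactant, `C=[C:6](C)[C:3](=[O:8])[CH:5]=[C:4](N)N`. C3 is the carbonyl carbon and carries O8. On one side of C3 sits C6, an alkene carbon that also bears a methyl group and a terminal methylene. On the other side sits C5, a carbon with one hydrogen, double-bonded to C4. C4 carries two amino groups.

Now the product, `C=[C:6](C)[C:4](N)(N)[CH:5]=[C:3]=[O:8]`. C6 has left the carbonyl carbon and is attached to C4. I note the bookkeeping. C4-C6 forms. C3-C6 breaks. C4-C5 drops to a single bond. C3-C5 rises to a double bond. C3 ends up with a double bond on each side, to C5 and to O8. C4 ends up with four single bonds: two amino groups, C5 and C6.

I picture the migration. The isopropenyl group moves from one end of the C3, C5, C4 chain to the other end. At the saddle point the reacting atoms form a ring of four atoms: C3, C5, C4 and C6.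

The geometries of the saddle point and of the minima on both sides come from B3LYP-D3(BJ)/def2-SVP. The other levels are single points on those geometries.

What do I want to know? How high is the barrier at the level of the geometries? What do the other two levels give for it? What does each say about the reaction energy? How far does the barrier move when the level changes?

I fix the convention: energies are given in electronic energy at B3LYP-D3(BJ)/def2-SVP in the gas phase, unless something else is named, and a barrier is counted from the minimum at the reactant end of the path.

The barriers come next: on the geometries optimised at B3LYP-D3(BJ)/def2-SVP, the saddle point's and those of the minima on both sides, the barrier in electronic energy above the minimum at the reactant end of the path in the gas phase comes to 63.4 kcal/mol at B3LYP-D3(BJ)/def2-SVP, 66.0 kcal/mol at M06-2X/def2-TZVP and 65.3 kcal/mol at ωB97M-V/def2-TZVP.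

I turn to the reaction energies. The calculation finds a reaction energy in electronic energy between the minima at the two ends of the path at B3LYP-D3(BJ)/def2-SVP in the gas phase that comes to 28.1 kcal/mol. The second level yields a reaction energy in electronic energy between the minima at the two ends of the path at M06-2X/def2-TZVP//B3LYP-D3(BJ)/def2-SVP in the gas phase that comes to 22.5 kcal/mol. The third level yields a reaction energy in electronic energy between the minima at the two ends of the path at ωB97M-V/def2-TZVP//B3LYP-D3(BJ)/def2-SVP in the gas phase that comes to 22.2 kcal/mol.

That leaves the shifts of the barrier, in the same order of levels. Going from B3LYP-D3(BJ)/def2-SVP to M06-2X/def2-TZVP//B3LYP-D3(BJ)/def2-SVP, in electronic energy in the gas phase, raises the barrier, counted from the minimum at the reactant end of the path, by 2.6 kcal/mol. Going from B3LYP-D3(BJ)/def2-SVP to ωB97M-V/def2-TZVP//B3LYP-D3(BJ)/def2-SVP, in electronic energy in the gas phase, raises the barrier, counted from the minimum at the reactant end of the path, by 1.9 kcal/mol.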